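`O=c1o[cH:2][cH:5][cH:9][cH:3]1.C1CC1[CH:6]=[CH2:7]>>O=C1O[C@H:2]2[CH:5]=[CH:9][C@@H:3]1[CH2:7][C@H:6]2C1CC1`

`O=c1o[cH:2][cH:5][cH:9][cH:3]1.N#Cc1ccc([CH:6]=[CH2:7])cc1>>N#Cc1ccc([C@@H:6]2[C@@H:2]3OC(=O)[C@@H:3]([CH:9]=[CH:5]3)[CH2:7]2)cc1`

The two reactions drawn here belong to one class: read from left to right, each is a Diels-Alder reaction of a 2-pyrone with an alkene.

The single change between the two structures is the group on the alkene carbon C6: the cyclopropyl member carries a cyclopropyl ring there, and the 4-cyanophenyl member carries a benzene ring with a cyano group on the position opposite its point of attachment. The other alkene carbon, C7, is a methylene end in both. Both members also share the same pyrone ring, with a carbonyl group on a carbon next to the ring oxygen. Its diene part runs C2, C5, C9, C3: C2 is bonded to the ring oxygen and C3 to the carbonyl carbon. In both members, two bonds form, C3-C7 and C2-C6, and no bond breaks as drawn. C7-C6 drops to a single bond, as do C3-C9 and C5-C2, and C9-C5 rises to a double bond. That places the changed group right on a reacting atom, one that gains a bond. Each product is a bridged bicyclic ester with C2 and C3 as bridgeheads. Three two-atom bridges join them: C5 and C9, now doubly bonded; the ring oxygen and carbonyl carbon of the ester group; and C6 and C7.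

All barriers here are electronic energies from one level, B3LYP-D3(BJ)/def2-SVP; no lower barrier is named where the two lie within 1.0 kcal/mol; the two barriers have one kind of zero: the separated molecules; each structure is the one optimised in the gas phase, and the solvent model is laid on it by a single point.

The cyclopropyl member's barrier stands at 17.6 kcal/mol and the 4-cyanophenyl member's at 14.8 kcal/mol in the gas phase: the two lie 2.8 kcal/mol apart, and the 4-cyanophenyl member has the lower barrier.

The cyclopropyl member comes to a barrier of 18.0 kcal/mol in a conductor-like polarizable continuum model of toluene, the 4-cyanophenyl member to one of 15.2 kcal/mol: the 4-cyanophenyl member has the lower one, by 2.8 kcal/mol.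

Going from the gas phase to the conductor-like model of toluene, the barrier of the cyclopropyl member moves by +0.4 kcal/mol, that of the 4-cyanophenyl member by +0.4 kcal/mol: taken as the 4-cyanophenyl member's barrier less the cyclopropyl member's, the gap is -2.8 kcal/mol before the change and after, no move to the tenth.

Over 178 counted pairs, made of 125 reactions of this class, 0.3 kcal/mol is the median size of a barrier's move and 0.3 kcal/mol that of a gap's; eight of ten gaps move by 0.6 kcal/mol or less; 128 of the pairs have a gap that is called in the gas phase: in the conductor-like model of toluene the order is kept in 120 of these, turned round in none and too close to call in 8; this pair is among those counted.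

Where a further pair of the class comes in, the gap in the conductor-like model of toluene is estimated as the gap in the gas phase, plus or minus 0.6 kcal/mol in eight cases of ten; against a gap's 0.3 kcal/mol, a barrier's own median move is 0.3 kcal/mol: no more; what is counted is how the change of medium carries through a pair, not the error of the continuum model.

For this pair the gap's move is 0.0 kcal/mol: within the 0.6 kcal/mol of eight in ten; the pair's order holds: the 4-cyanophenyl member has the lower barrier in the gas phase and in the conductor-like model of toluene.

How often such an estimate holds was counted on some computed cases of the class; for further cases it may hold less often.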